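The bonds to be made and broken are read off the labels of `COC[C:4]#[N+:2][S-:8].CC(C)(C)[C:6]#[CH:7]>>COC[c:4]1[n:2][s:8][cH:7][c:6]1C(C)(C)C`. As drawn, from left to right, this step is a 1,3-dipolar cycloaddition of a nitrile sulfide to an alkyne. The nitrile sulfide `COC[C:4]#[N+:2][S-:8]` carries its reacting atoms in the chain C4, N2, S8. C4 is joined to N2 by a triple bond, N2 carries a formal positive charge, and S8, a terminal atom bonded to N2 alone, carries a formal negative charge. C4 has no hydrogen; its other neighbour is the methylene carbon of a methoxymethyl group, and that methylene carbon bears the methoxy oxygen. The alkyne `CC(C)(C)[C:6]#[CH:7]` is a terminal one. Its triple bond joins C6 and C7. C6 bears a tert-butyl group, a quaternary carbon with three methyl groups, and C7 bears one hydrogen. Two bonds form, C4-C6 and S8-C7, and neither exists in the reactants. No bond breaks: the atoms of C4-N2 stay bonded, as do those of C6-C7, and each of these triple bonds of the reactants gives way to a ring bond. The carbon end of the nitrile sulfide thus meets the alkyne carbon that bears the tert-butyl group, and its sulfur end meets the alkyne carbon that bears hydrogen. N2 gains no new partner and stays between C4 and S8. Every atom of both reactants ends up in one molecule. The product `COC[c:4]1[n:2][s:8][cH:7][c:6]1C(C)(C)C` is an isothiazole, neutral as drawn, with a new five-membered ring: the methoxymethyl group on C4 and the tert-butyl group on C6 stand on neighbouring ring carbons, and C7, now bonded to S8, keeps its hydrogen. Counted from the separated molecules: electronic energies, gas phase, geometries from B3LYP-D3(BJ)/def2-SVP throughout. +5.7 kcal/mol: by so much this step's barrier moves from B3LYP-D3(BJ)/def2-SVP, 8.9 kcal/mol, to ωB97M-V/def2-TZVP, 14.6 kcal/mol. Its class, 298 steps computed alike, has a median of +3.9 kcal/mol for that change, with eight of ten from +3.2 kcal/mol to +5.3 kcal/mol: this step lies over the upper end of that span. For a next step of this class computed alike: add the class's median to the barrier at B3LYP-D3(BJ)/def2-SVP and allow for 1.4 kcal/mol: so near the sum came to the barrier at ωB97M-V/def2-TZVP in eight of ten or more of these steps. This step's own sum, 12.8 kcal/mol, misses its barrier at ωB97M-V/def2-TZVP by 1.8 kcal/mol: more than the allowance.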